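Problem: for `C[N:4]([C:6](=O)[OH:7])[CH3:2]>>[OH:7][CH3:2].C[N:4]=[C:6]=O`, how high is the barrier above the reactant, and which of C2-N4 and C2-O7 is further along at the transition state? Give the answer in the following convention. Bond orders (Wiberg, IAO basis) and IAO charges are ours, at B3LYP-D3(BJ)/def2-SVP on the geometries of the RGD1 data set. The saddle point and the energies are that set's own: electronic energies at B3LYP-D3/TZVP in the gas phase, each side as the set optimised it, each molecule on its own. The set assigned the saddle point to this reaction with a trained classifier, and it reports no path followed from it at a DFT level.

Solution, reading the structures. In the reactant `C[N:4]([C:6](=O)[OH:7])[CH3:2]`, N4 carries two methyl groups and the carboxyl carbon C6, and C6 holds the hydroxyl oxygen O7. The products are `[OH:7][CH3:2]` and `C[N:4]=[C:6]=O`. In the products the methyl carbon C2 sits on O7, so C2-O7 forms, while C2-N4 breaks and C6-O7 breaks. N4-C6 is drawn single in the reactant and rises to a double bond in the product. The reacting atoms C2, N4, C6 and O7 make a ring of four atoms at the transition state.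

What does the methyl carbon look like at the saddle point, held between N4 and O7? The optimised structure has a C2-N4 distance of 2.22 Å at the transition state and a C2-O7 distance of 1.99 Å. In bond orders it shows a bond order of 0.41 for C2-N4 and a bond order of 0.40 for C2-O7.

How far has each of these two bonds changed? On the shares: C2-N4 stands at 59% of its change in bond order, and C2-O7 stands at 40% of its change in bond order. Put side by side, at the transition state, C2-O7 is less advanced than C2-N4.

How high is the climb? The calculation gives a 92.8 kcal/mol barrier above the reactant. What do the two products cost? The balance is a reaction energy that comes to 28.1 kcal/mol. For the way back, that leaves a 64.7 kcal/mol reverse barrier above the separate products.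

In short: a barrier of 92.8 kcal/mol above the reactant at B3LYP-D3/TZVP; C2-N4 further along than C2-O7 at the transition state.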